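Student: Which bonds change in this reaction, and between which atoms: `Clc1ccc(/[CH:2]=[CH:3]/[CH2:1][N:7]=[N+:8]=[N-:4])cc1>>Clc1ccc([C@@H:2]([N:4]=[N+:8]=[N-:7])[CH:3]=[CH2:1])cc1`?

Tutor: Begin with the left side, an allylic azide. The methylene carbon C1 carries the azide group through N7, and C1 is joined to C3. C3 is double-bonded to C2, drawn trans, and C2 bears one hydrogen and a para-chlorophenyl ring. Inside the azide group, N7 is bonded to the central nitrogen N8, which has the formal positive charge, and N4 stands at the open end with the formal negative charge. The step drawn here, read from left to right, is a [3,3]-sigmatropic shift of an allylic azide (Winstein rearrangement). The atoms N4, N8, N7, C1, C3 and C2 make an unbranched chain with N4 and C2 at its ends. The new bond N4-C2 forms and N7-C1 breaks. C1-C3 rises to a double bond, and C3-C2 drops to a single bond. On the right, C2 is a stereocentre of one drawn configuration, carrying hydrogen, the para-chlorophenyl ring, the azide group through N4, and a vinyl group made of C3 and C1. N7 is now the open end of the azide group, with the formal negative charge.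

The zero of every barrier is the reactant at its lowest located minimum; barriers are told in electronic energy, at B3LYP-D3(BJ)/def2-SVP; nothing was optimised in a solvent model: the gas-phase geometries are kept, and the energy in such a model is computed on them as they are. This step's barrier is 25.3 kcal/mol in the gas phase and 23.1 kcal/mol in a conductor-like polarizable continuum model of acetonitrile: a change of -2.2 kcal/mol. Among the steps counted for the class, 140 in all, eight of ten shifts lie from -2.6 kcal/mol to -0.7 kcal/mol, around a median of -1.7 kcal/mol; this step, itself counted, lies within that span. For a further step that belongs to this class, the barrier in the gas phase less 1.7 kcal/mol serves as the estimate of the one in the conductor-like model of acetonitrile; the margin that goes with the estimate is 1.0 kcal/mol (so far does the span reach from its median); the margin tells how well the one medium's barrier can stand in for the other's, nothing on the continuum model's accuracy; with 1.0 kcal/mol of margin on 1.7 kcal/mol, eight cases of ten share the sign of the shift, while its size runs from -2.6 kcal/mol to -0.7 kcal/mol. On the present step 25.3 kcal/mol less 1.7 kcal/mol comes out at 23.6 kcal/mol, and the calculation in the conductor-like model of acetonitrile has 23.1 kcal/mol, a distance of 0.5 kcal/mol, inside the margin; without the 1.7 kcal/mol of the rule the gap is 2.2 kcal/mol.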